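`O=[S@@:2](C1OCCO1)[O:5][CH2:9][C:7]#[CH:4]`

C4-S2 has to be made and C9-O5 has to be broken in this reaction: `O=[S@@:2](C1OCCO1)[O:5][CH2:9][C:7]#[CH:4]>>O=[S@:2](C1OCCO1)([CH:4]=[C:7]=[CH2:9])=[O:5]`. As drawn, from left to right, this step is a [2,3] rearrangement of a propargyl sulfinate to an allenyl sulfone.

The reactant is one neutral molecule. Its sulfur, S2, carries three groups: a doubly bonded oxygen with no label, the singly bonded O5, and a carbon of a five-membered ring made of three carbons and two oxygens. That ring carbon is bonded to both ring oxygens and carries one hydrogen. O5 links S2 to C9, a methylene carbon, and C9 is joined to C7, the inner carbon of the triple bond C4-C7. C4 is the terminal carbon of the chain and carries one hydrogen; it stands four bonds from S2 along the path through O5, C9 and C7. At the saddle point, S2, O5, C9, C7 and C4 form a ring of five atoms. C9-O5 breaks and the new bond C4-S2 forms. O5-S2 rises to a double bond, C7-C9 rises to a double bond, and C4-C7, a triple bond in the reactant, drops to a double bond. In the product, S2 bears two doubly bonded oxygens and C4, and C7 carries two double bonds, one to C4 and one to the methylene end C9.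

In this class one molecule passes through the saddle point; its barriers here are measured from the reactant at its lowest located minimum, at B3LYP-D3(BJ)/def2-SVP, on that level's own geometries and harmonic frequencies, the gas ideal at 1 atm, 298.15 K. The Gibbs free energy of activation is the electronic barrier plus the changes in zero-point energy and thermal enthalpy, plus the entropy term, which is minus the temperature times the change in entropy. This step's barrier: 34.5 kcal/mol in electronic energy, 34.8 kcal/mol in free energy; the correction is +0.3 kcal/mol. A lone molecule gives up neither its translation nor much of its rotation on the way up, so the entropy term stays small: +1.5 kcal/mol. Four in five of 30 counted steps of the class show a correction from 0.0 kcal/mol to +2.3 kcal/mol, median +1.6 kcal/mol; this step's correction lies inside that range. Adding 1.6 kcal/mol to the electronic barrier of each of these steps gave the one in free energy to within 1.6 kcal/mol in at least four cases in five: the margin to keep. For this step the sum is 36.1 kcal/mol, the computed barrier 34.8 kcal/mol: a gap of 1.3 kcal/mol, inside the margin. Oxidised sulfur needs a larger basis than def2-SVP. B3LYP-D3(BJ)/def2-SVP puts this step's electronic barrier too high: on the same geometries ωB97M-V/def2-TZVP gives 29.0 kcal/mol.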